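The ring in which the bonds change is where to begin. The step is `[N-:4]=[N+:8]=[O:1].C[Si](C)(C)[C:7]#[CH:3]>>C[Si](C)(C)[c:7]1[n:4][n:8][o:1][cH:3]1`, and at its saddle point the reacting atoms form a ring of five: O1, N8, N4, C7 and C3. The step drawn here, read from left to right, is a 1,3-dipolar cycloaddition of nitrous oxide to an alkyne. What can be read off the drawing alone? O1 and N4 are the two ends of nitrous oxide, with N8 between them. C3 and C7 are the two alkyne carbons: C3 carries the hydrogen, C7 the trimethylsilyl group. Two bonds form, O1-C3 and N4-C7.

A sceptic asks next where the structures come from. The saddle point and the minima on both sides were optimised at B3LYP-D3(BJ)/def2-SVP, and every other level in this account is a single point on those geometries. Three things have to be known. How high is the barrier at the geometry's own level? What is the reaction energy there? How far do both numbers differ from level to level?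

Here the level is B3LYP-D3(BJ)/def2-SVP in the gas phase, energies are told in electronic energy and a barrier is measured from the separated molecules, save where something else is named. The calculation gives a 21.1 kcal/mol barrier at B3LYP-D3(BJ)/def2-SVP in the gas phase, in electronic energy, above the separated molecules. For the step from end to end it finds a reaction energy of -39.5 kcal/mol at B3LYP-D3(BJ)/def2-SVP in the gas phase, in electronic energy, between the separate, relaxed molecules of the two sides.

One level is one answer, and the sceptic asks for another: what comes out at M06-2X/6-31G(d)? That single point yields a 24.6 kcal/mol barrier at M06-2X/6-31G(d)//B3LYP-D3(BJ)/def2-SVP in the gas phase, in electronic energy, above the separated molecules. Beside it stands a reaction energy of -45.8 kcal/mol at M06-2X/6-31G(d)//B3LYP-D3(BJ)/def2-SVP in the gas phase, in electronic energy, between the separate, relaxed molecules of the two sides. The size of the shift has to be stated as well: in electronic energy in the gas phase, the change from B3LYP-D3(BJ)/def2-SVP to M06-2X/6-31G(d)//B3LYP-D3(BJ)/def2-SVP raises the barrier, counted from the separated molecules, by 3.5 kcal/mol.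

One basis set is also one case. What belongs to M06-2X/6-311+G(d,p)? Here the barrier entry is a 26.5 kcal/mol barrier at M06-2X/6-311+G(d,p)//B3LYP-D3(BJ)/def2-SVP in the gas phase, in electronic energy, above the separated molecules. With it goes a reaction energy of -39.5 kcal/mol at M06-2X/6-311+G(d,p)//B3LYP-D3(BJ)/def2-SVP in the gas phase, in electronic energy, between the separate, relaxed molecules of the two sides. In electronic energy in the gas phase, the change from B3LYP-D3(BJ)/def2-SVP to M06-2X/6-311+G(d,p)//B3LYP-D3(BJ)/def2-SVP raises the barrier, counted from the separated molecules, by 5.4 kcal/mol.

And with a third basis set, at M06-2X/def2-TZVP, what then? This single point carries a 29.5 kcal/mol barrier at M06-2X/def2-TZVP//B3LYP-D3(BJ)/def2-SVP in the gas phase, in electronic energy, above the separated molecules. Next to it comes a reaction energy of -36.8 kcal/mol at M06-2X/def2-TZVP//B3LYP-D3(BJ)/def2-SVP in the gas phase, in electronic energy, between the separate, relaxed molecules of the two sides. In electronic energy in the gas phase, the change from B3LYP-D3(BJ)/def2-SVP to M06-2X/def2-TZVP//B3LYP-D3(BJ)/def2-SVP raises the barrier, counted from the separated molecules, by 8.4 kcal/mol.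

One question remains open: what comes out at PBE0-D3(BJ)/def2-TZVP? The computed entry is a 23.9 kcal/mol barrier at PBE0-D3(BJ)/def2-TZVP//B3LYP-D3(BJ)/def2-SVP in the gas phase, in electronic energy, above the separated molecules. Alongside it stands a reaction energy of -41.9 kcal/mol at PBE0-D3(BJ)/def2-TZVP//B3LYP-D3(BJ)/def2-SVP in the gas phase, in electronic energy, between the separate, relaxed molecules of the two sides. In electronic energy in the gas phase, the change from B3LYP-D3(BJ)/def2-SVP to PBE0-D3(BJ)/def2-TZVP//B3LYP-D3(BJ)/def2-SVP raises the barrier, counted from the separated molecules, by 2.8 kcal/mol.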